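Start at the reactant end of the path, with the intact ring of `O=[c:7]1[o:2][n:4][c:5](-[c:6]2ccc(C3CCC3)nc2)[o:8]1`. As a synthetic chemist I read it the way I read any drawing, atom by atom. The ring has five members: C7, O2, N4, C5 and O8. C7 carries a carbonyl oxygen outside the ring and sits between the two ring oxygens, O2 and O8. O2 is bonded to N4, N4 to C5, and C5 to O8, which closes the ring. C5 also holds the pyridine ring through C6, and the pyridine carries a cyclobutyl group, which stays as drawn on both sides of the arrow.

The reaction as drawn is `O=[c:7]1[o:2][n:4][c:5](-[c:6]2ccc(C3CCC3)nc2)[o:8]1>>O=[C:7]=[O:2].c1c[c:6]([N:4]=[C:5]=[O:8])cnc1C1CCC1`. The step drawn here, read from left to right, is a loss of carbon dioxide from a dioxazolone to an isocyanate (the Lossen type).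

Compare the two sides and the bookkeeping is plain. C6-C5, N4-O2 and C7-O8 break, and C6-N4 forms. The pyridine ring thus ends up on N4 in place of C5. C7 leaves with O2 and its carbonyl oxygen as carbon dioxide, while N4, C5 and O8 stay with the pyridine ring as the isocyanate. C5-O8 and O2-C7 each rise to a double bond. For anyone who wants that isocyanate, the open matter is how those bonds go and what the climb costs.

To put numbers on this, unless something else is named, an energy here is an electronic energy at B3LYP-D3(BJ)/def2-SVP in the gas phase, and a barrier is counted from the minimum at the reactant end of the path. Also, bond orders are Wiberg bond orders in the IAO basis.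

Look at the ring bonds N4-O2 and C7-O8: at 24% of the stretch of the path in which the bonds change the electronic energy at B3LYP-D3(BJ)/def2-SVP in the gas phase is 37.4 kcal/mol above the minimum at the reactant end of the path, with C6-N4 at 2.26 Å (bond order 0.06), C6-C5 at 1.51 Å (0.92), N4-O2 at 1.75 Å (0.62), C7-O8 at 1.92 Å (0.39).

Where does the transition state lie on this stretch? The transition state comes at 36% of the stretch of the path in which the bonds change. The calculation gives that saddle point a barrier of 42.1 kcal/mol in electronic energy above the minimum at the reactant end of the path at B3LYP-D3(BJ)/def2-SVP in the gas phase, beside a barrier of 44.9 kcal/mol in electronic energy above the minimum at the reactant end of the path at ωB97M-V/def2-TZVP//B3LYP-D3(BJ)/def2-SVP in the gas phase. How far have the four forming and breaking bonds come there? The four forming and breaking bonds have made 45% of their change in bond order at the transition state, on average: by that measure (under 40% early, over 60% late) it is central; where it lies on the way, in per cent of the stretch, is another measure. The path has a single stage.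

Do the bonds change together or one after the other? Along the path C7-O8 changes before C6-N4, and along the path C7-O8 changes before C6-C5. Likewise, along the path C6-N4 lags behind N4-O2, and along the path N4-O2 changes before C6-C5.

Now look at C6, the carbon that changes partners: at 76% of the stretch of the path in which the bonds change the electronic energy at B3LYP-D3(BJ)/def2-SVP in the gas phase is 4.6 kcal/mol above the minimum at the reactant end of the path, with C6-N4 at 1.57 Å (bond order 0.78), C6-C5 at 1.78 Å (0.29), N4-O2 at 2.54 Å (0.00), C7-O8 at 2.48 Å (0.02).

The point at 76% of that stretch is not the path's end: its energy stands 50.4 kcal/mol above the minimum at the product end of the path. The step as drawn has a -45.8 kcal/mol reaction energy in electronic energy between the minima at the two ends of the path at B3LYP-D3(BJ)/def2-SVP in the gas phase.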